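You can read the bonds to be made and broken straight off this reaction: `C[C:6](C)([CH:9]=O)[C:2]1(C)C[CH2:8]1>>C[C:6](C)=[C:2](C)C[CH2:8][CH:9]=O`. What is called its class here: steps of two public data sets, computed anew, whose bonds form, break and change in order between the same elements and in the same pattern as this one's.

Which bond is new? C8-C9 forms. Which bonds are lost? C2-C8 breaks, and C6-C9 breaks. One further bond changes: C2-C6 rises to a double bond.

Now look at what you start from. The reactant is an aldehyde, and its carbonyl carbon, C9, hangs on a quaternary carbon, C6. What does C6 bear? Two methyl groups, C9 and C2. C2 carries no hydrogen: it bears a methyl group and C6, and it belongs to a three-membered ring with C8 and one unlabelled methylene carbon. And C8? It is a ring methylene, with two hydrogens and its two ring neighbours. C9 carries its oxygen and one hydrogen, and it keeps both through the step. The unlabelled methylene stays bonded to C2 and to C8. Reactant and product are isomers, and neither has a formal charge on any atom.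

What shape do the reacting atoms take on the way? At the saddle point they form a ring of four atoms: C2, C6, C9 and C8.

What is new in the product? The three-membered ring is gone and you have an open chain. C9 now stands on C8 as the aldehyde end of that chain, and C2-C6 is a double bond, with two methyl groups on C6 and one on C2.

Counted from the minimum at the reactant end of the path: electronic energies, gas phase, geometries from B3LYP-D3(BJ)/def2-SVP throughout. 60.0 kcal/mol at M06-2X/def2-TZVP, 58.5 kcal/mol at ωB97M-V/def2-TZVP: this step's barrier moves by -1.5 kcal/mol between the two. In its class, 413 steps computed alike, the same change comes to +0.6 kcal/mol in the median and to between -0.9 kcal/mol and +1.7 kcal/mol in eight of ten: this step lies under the lower end of that span. For a next step of this class computed alike: add the class's median to the barrier at M06-2X/def2-TZVP and allow for 1.5 kcal/mol: in eight of ten or more of these steps the sum lay that near the barrier at ωB97M-V/def2-TZVP. This step's own sum, 60.6 kcal/mol, misses its barrier at ωB97M-V/def2-TZVP by 2.1 kcal/mol: more than the allowance; with nothing added the two barriers lie 1.5 kcal/mol apart; this step is itself among the 413 steps counted.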